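`O=C[C@@H]1[C@@H](C(F)(F)F)[C@@H:9]2[CH:5]=[CH:6][C@H:3]1[C:8](=O)[O:2]2`

The trifluoromethyl group sits on the ring carbon next to C9, and the aldehyde group sits on the ring carbon next to C3. C3 and C9 are the two bridgehead carbons. C8 carries a carbonyl oxygen and is bonded to C3 and to O2, and O2 is bonded to C9. A second link between the bridgeheads runs through C5 and C6, which are joined by a double bond. The reaction as drawn is `O=C[C@@H]1[C@@H](C(F)(F)F)[C@@H:9]2[CH:5]=[CH:6][C@H:3]1[C:8](=O)[O:2]2>>O=[C:8]=[O:2].O=C[C@@H]1[C@@H](C(F)(F)F)[CH:9]=[CH:5][CH:6]=[CH:3]1`. As drawn, from left to right, this step is a retro-Diels-Alder loss of carbon dioxide from the bicyclic adduct of a 2-pyrone and an alkene. The bonds C3-C8 and C9-O2 break. C3-C6 rises to a double bond, and so does C5-C9. O2-C8 rises to a double bond as well, and C6-C5 drops to a single bond. The six-membered ring on the right of the arrow still carries the aldehyde and trifluoromethyl groups.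

The forecaster reasoned that a very stable linear molecule and a conjugated diene would supply a large driving force. It reasoned that the transition state would enjoy a cyclic delocalization of six electrons. The forecaster expected the aldehyde and trifluoromethyl groups to change the barrier only slightly. The forecaster concluded that the barrier would be within reach of moderate heating. The forecaster thought that C9-O2 would be weaker and more polarizable than C3-C8. It expected O2 to begin its second carbon-oxygen pi bond while C8 was still attached to C3. The forecaster concluded that C9-O2 would change before C3-C8. The forecaster pictured a concerted path in one stage with no intermediate. The forecaster argued that the driving force should move the transition state toward the reactant side, and it argued that the two new pi bonds would keep it from being very early. It concluded that the transition state would be central.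

The energies along the path come next. Here the level is B3LYP-D3(BJ)/def2-SVP in the gas phase, energies are told in electronic energy and a barrier is measured from the minimum at the reactant end of the path, save where something else is named. The bond orders are of Wiberg's kind, in the IAO basis. The bonds to watch are C3-C8 and C9-O2. 51% of the way along the stretch of the path in which the bonds change, the electronic energy at B3LYP-D3(BJ)/def2-SVP in the gas phase lies 32.8 kcal/mol above the minimum at the reactant end of the path; C3-C8 measures 1.80 Å (bond order 0.58), C9-O2 measures 2.16 Å (0.29). Where does the transition state lie? The transition state is reached at 53% of the stretch of the path in which the bonds change. The blind forecast that the transition state would be central holds: early or late is judged here by the bond orders: on average the two breaking bonds have come 55% of their way at the transition state (early under 40%, late over 60%), which makes it central; the place on the way, in per cent of the stretch, is a second measure.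

The height of that saddle point comes out as a 40.1 kcal/mol barrier at ωB97M-V/def2-TZVP//B3LYP-D3(BJ)/def2-SVP in the gas phase, in electronic energy, above the minimum at the reactant end of the path. Beside it stands a 32.8 kcal/mol barrier at B3LYP-D3(BJ)/def2-SVP in the gas phase, in electronic energy, above the minimum at the reactant end of the path. The blind forecast of 28.0 kcal/mol for the barrier in electronic energy above the minimum at the reactant end of the path at B3LYP-D3(BJ)/def2-SVP in the gas phase was 4.8 kcal/mol too low.

Do the two bonds change together or one after the other? The blind forecast that C9-O2 would change before C3-C8 along the path holds: along the path C3-C8 lags behind C9-O2. C9-O2 has made half of its change by 40% of the stretch of the path in which the bonds change, and C3-C8 has made half of its change by 59% of that stretch. As for the stages, the blind forecast that the path would run in one stage holds: along the path the bonds change in one stage.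

The atoms to look at now are C3, C8, C9 and O2. 73% of the way along the stretch of the path in which the bonds change, the electronic energy at B3LYP-D3(BJ)/def2-SVP in the gas phase lies 26.4 kcal/mol above the minimum at the reactant end of the path; C3-C8 measures 2.06 Å (bond order 0.27), C9-O2 measures 2.31 Å (0.09). At 73% of that stretch the path is not yet at its end: the energy there lies 36.2 kcal/mol above the minimum at the product end of the path. The calculation gives a reaction energy of -9.8 kcal/mol at B3LYP-D3(BJ)/def2-SVP in the gas phase, in electronic energy, between the minima at the two ends of the path.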